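Notes to self, starting from the drawings. In `O=[C:5]=[C:2](F)F`, C2 carries two fluorines and is double-bonded to C5. C5 is double-bonded to the oxygen and has only those two neighbours, C2 and the oxygen. In `C1COC(C[C:3]#[CH:6])O1`, C6 is the terminal alkyne carbon and bears the hydrogen, while C3 bears a methylene group. That methylene leads to an acetal carbon with two oxygens on it. The side chain ends in a five-membered ring that holds both of those oxygens.

The whole step as drawn: `O=[C:5]=[C:2](F)F.C1COC(C[C:3]#[CH:6])O1>>O=[C:5]1[C:2](F)(F)[C:3](CC2OCCO2)=[CH:6]1`. The step drawn here, read from left to right, is a [2+2] cycloaddition of a ketene with an alkyne to a cyclobutenone. Two bonds form, C2-C3 and C5-C6. C2, with its two fluorines, joins C3, the carbon with the side chain. C5, the carbonyl carbon, joins C6, the carbon with the hydrogen. C2-C5 drops to a single bond. C6-C3 is drawn triple on the left and double on the right. The product carries a four-membered ring with a ketone in it, and the side chain is drawn the same on both sides.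

Now for the path, and the conventions for these notes. Here, unless the sentence names something else, read every energy as electronic energy at B3LYP-D3(BJ)/def2-SVP in the gas phase and every barrier as measured from the complex of the two partners. Also, by bond order is meant the Wiberg bond order in the IAO basis, by charge the IAO charge.

Two pairs of atoms to watch from here on: C5 with C6, and C2 with C3. On those two pairs, at 17% of the stretch of the path in which the bonds change, the electronic energy at B3LYP-D3(BJ)/def2-SVP in the gas phase is 7.0 kcal/mol above the complex of the two partners, with C2-C3 at 2.84 Å (bond order 0.07), C5-C6 at 1.98 Å (0.34). Where does the transition state lie? 17% of the stretch of the path in which the bonds change lies before the transition state. In terms of the bonds, at the transition state the two forming bonds stand, on average, at 20% of their change in bond order; under 40% counts as early and over 60% as late, so it is early; the per cent of the stretch measures something else, the place on the way.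

How high is the barrier? In the calculation the climb comes out as a 7.0 kcal/mol barrier at B3LYP-D3(BJ)/def2-SVP in the gas phase, in electronic energy, above the complex of the two partners. Beside it stands a 10.0 kcal/mol barrier at ωB97M-V/def2-TZVP//B3LYP-D3(BJ)/def2-SVP in the gas phase, in electronic energy, above the complex of the two partners.

Back to the two new bonds. Which of them has come further at the transition state? At the transition state, C5-C6 is further along than C2-C3. And over the whole path, do they change together or one after the other? Along the path C5-C6 changes before C2-C3. For the two bonds separately, C5-C6 is half changed at 23% of the stretch of the path in which the bonds change, and C2-C3 is half changed at 67% of that stretch.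

Same two pairs again, C5 with C6 and C2 with C3. At 100% of the stretch of the path in which the bonds change, the electronic energy at B3LYP-D3(BJ)/def2-SVP in the gas phase is 37.4 kcal/mol below the complex of the two partners, with C2-C3 at 1.68 Å (bond order 0.87), C5-C6 at 1.48 Å (1.02). The path goes on beyond the point at 100% of that stretch: the energy there is still 30.4 kcal/mol above the minimum at the product end of the path. The calculation gives a reaction energy of -67.8 kcal/mol at B3LYP-D3(BJ)/def2-SVP in the gas phase, in electronic energy, between the minima at the two ends of the path.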